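Start with what the drawing gives you before thinking about any energy. The azomethine ylide `CC(C)/[CH:8]=[N+:9](/C)[CH2-:4]` is a three-atom chain running C8, N9, C4. C8 carries an isopropyl group and one hydrogen. N9 carries a methyl group and the positive charge. C4 is a plain methylene end with the negative charge and no carbon substituent at all. The alkyne `CC[C:3]#[CH:5]` is terminal: C3 carries an ethyl group and C5 carries one hydrogen.

Each end of the chain has to bond to one end of the alkyne, and a five-membered nitrogen ring closes. That leaves two ways of lining up the same two molecules. The substituted carbon at unsubstituted carbon path is `CC(C)/[CH:8]=[N+:9](/C)[CH2-:4].CC[C:3]#[CH:5]>>CC[C:3]1=[CH:5][C@H:8](C(C)C)[N:9](C)[CH2:4]1`: C8-C5 forms and C4-C3 forms. In its product, `CC[C:3]1=[CH:5][C@H:8](C(C)C)[N:9](C)[CH2:4]1`, the isopropyl-bearing C8 is bonded to the hydrogen-bearing C5, and the ethyl-bearing C3 is bonded to C4. The substituted carbon at substituted carbon path is `CC(C)/[CH:8]=[N+:9](/C)[CH2-:4].CC[C:3]#[CH:5]>>CC[C:3]1=[CH:5][CH2:4][N:9](C)[C@H:8]1C(C)C`: C8-C3 forms and C4-C5 forms. In its product, `CC[C:3]1=[CH:5][CH2:4][N:9](C)[C@H:8]1C(C)C`, the carbons bearing the isopropyl and ethyl groups end up bonded to each other. On either path C8-N9 drops to a single bond and C3-C5 drops from a triple to a double bond.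

The forecaster reasoned that neither partner had a strongly polarising group. It expected that two small effects would point the same way. The forecaster reasoned that joining C8 to C3 would force the isopropyl and ethyl groups toward one another while the bond was still long. That arrangement should pay a clear penalty. The forecaster reasoned that the alkyl group on C8 would enlarge the frontier coefficient there, which is probably mistaken, since an alkyl donor tends to shift the ylide's HOMO toward the far end, C4. It also took the alkyl group on C3 to shift the acceptor coefficient onto C5, which would again pair C8 with C5, but that premise is probably mistaken too, as the usual picture puts the larger acceptor coefficient on C3. The forecaster judged that both effects would be small and would add. The forecaster expected that the substituted carbon at unsubstituted carbon path would have the lower barrier.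

Unless something else is named, an energy here is an electronic energy at ωB97M-V/def2-TZVP on geometries from B3LYP-D3(BJ)/def2-SVP in the gas phase and a barrier is counted from the separated molecules. On the ordering of the two paths, the blind forecast that the substituted carbon at unsubstituted carbon path would have the lower barrier holds: the barrier in electronic energy above the separated molecules at ωB97M-V/def2-TZVP//B3LYP-D3(BJ)/def2-SVP in the gas phase on the substituted carbon at substituted carbon path, 2.9 kcal/mol, is higher than that on the substituted carbon at unsubstituted carbon path, 1.5 kcal/mol. The blind forecast of 2.0 kcal/mol for the gap by which the substituted carbon at unsubstituted carbon path would lie below the other, both barriers taken in electronic energy above the separated molecules at ωB97M-V/def2-TZVP//B3LYP-D3(BJ)/def2-SVP in the gas phase, came out 0.6 kcal/mol too large, which counts as a hit.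

Now for the transition states themselves, where the reacting atoms form a ring of five atoms on each path. The bond orders are of Wiberg's kind, in the IAO basis, at B3LYP-D3(BJ)/def2-SVP. Looking at where each saddle point sits along its path, the transition state is early in both paths. Take the two forming bonds one path at a time. C8-C5 at the transition state of the substituted carbon at unsubstituted carbon path, 2.51 Å, and C4-C3, 2.50 Å, are about the same, and at the transition state of the substituted carbon at unsubstituted carbon path, C4-C3 and C8-C5 are about equally far along. On the other path the two distances can be read the same way: C8-C3 at the transition state of the substituted carbon at substituted carbon path, 2.55 Å, is longer than C4-C5, 2.46 Å, and C4-C5 and C8-C3 are about equally far along at the transition state of the substituted carbon at substituted carbon path. Setting the two saddle points side by side, the two paths are about the same in the mean share of their change in bond order that the two forming bonds have made and the synchronicity, all at the transition state.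

Now put the two barriers against each other. In the calculation, the substituted carbon at unsubstituted carbon path is favoured over the substituted carbon at substituted carbon path, of the paths computed. Stated as a gap, the barrier in electronic energy above the separated molecules at ωB97M-V/def2-TZVP//B3LYP-D3(BJ)/def2-SVP in the gas phase of the substituted carbon at substituted carbon path lies 1.4 kcal/mol above that of the substituted carbon at unsubstituted carbon path.

The two ring products come next, each formed from the same pair of starting molecules. The reaction energy in electronic energy between the separate, relaxed molecules of the two sides at ωB97M-V/def2-TZVP//B3LYP-D3(BJ)/def2-SVP in the gas phase on the substituted carbon at unsubstituted carbon path, -86.8 kcal/mol, and that on the substituted carbon at substituted carbon path, -86.4 kcal/mol, are about the same.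

The same two saddle points also carry energies from the method that supplied the geometries: the barrier in electronic energy above the separated molecules at B3LYP-D3(BJ)/def2-SVP in the gas phase on the substituted carbon at unsubstituted carbon path, -1.0 kcal/mol, and that on the substituted carbon at substituted carbon path, -0.1 kcal/mol, are about the same.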